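The question is how far the forming bonds have come at the saddle point of this step, and how that stands beside the reaction energy and beside the other steps of its class.

Start at the reactant end of the path, before any bond has started to change. Two molecules stand there, and the reaction as drawn is `[CH:1]#[N+:6][S-:4].c1coc([CH:5]=[O:8])n1>>c1coc([C@@H:5]2[S:4][N:6]=[CH:1][O:8]2)n1`. As drawn, from left to right, this step is a 1,3-dipolar cycloaddition of a nitrile sulfide to a carbonyl group.

One molecule, `[CH:1]#[N+:6][S-:4]`, is a chain of three heavy atoms. C1 carries one hydrogen and a triple bond to N6, and N6 carries S4 by a single bond. As drawn, N6 bears a formal positive charge and S4 a formal negative charge. The two ends of the chain are C1 and S4, and the hydrogen is the one group that stands on either end.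

The other molecule, `c1coc([CH:5]=[O:8])n1`, is an aldehyde. C5 carries one hydrogen and a double bond to O8, and its third neighbour is a carbon of an oxazole ring. The oxazole ring has five atoms: three carbons, one oxygen and one nitrogen. The ring carbon bonded to C5 stands between the ring oxygen and the ring nitrogen. O8 carries nothing beyond C5.

Now the changes between the labelled atoms. Two bonds form: C1-O8 and S4-C5. Each end of the chain thereby takes one atom of the carbonyl group, C1 the oxygen and S4 the carbon. C1-N6 drops to a double bond, and O8-C5 drops to a single bond. No bond breaks. N6 stays bonded to S4, and the formal charges on these two atoms are gone in the product.

The product is `c1coc([C@@H:5]2[S:4][N:6]=[CH:1][O:8]2)n1`. Its new ring has five atoms: two carbons, one oxygen, one nitrogen and one sulfur. Going round it, the atoms are C5, S4, N6, C1 and O8, and then C5 again. C1 keeps its hydrogen and now has O8 as its second neighbour. C5 keeps its hydrogen and its oxazole ring, and with S4 and O8 it is drawn as a stereocentre. The oxazole ring stays as drawn from one side of the arrow to the other.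

A bond's progress is the share made of its change in Wiberg bond order from end to end of the path; the energies, electronic, in the gas phase, at B3LYP-D3(BJ)/def2-SVP, count from the complex of the two partners. 12.2 kcal/mol is the barrier, -23.0 kcal/mol the reaction energy. The saddle point has C1-O8 at 1.93 Å (bond order 0.33) and S4-C5 at 2.68 Å (bond order 0.30). 31%: so far, on the mean, the two forming bonds have come at the saddle point; over 56 steps of the class, computed alike, the median is 32%, and the middle eight tenths run from 29% to 34%: this step lies inside that span. These steps split at their median reaction energy, -23.5 kcal/mol: the more downhill half has its saddle points at a median of 31%, the other half at 32%: within a point of each other: in this class the two halves do not part; this step is of the less downhill half. Beside two other classes computed alike, from the most downhill on, each with its median reaction energy and the median of how far the bonds have come at its saddle points: a 1,3-dipolar cycloaddition of a nitrile imine to an alkyne, 156 steps: -108.0 kcal/mol, 15%; this step's class, 56 steps: -23.5 kcal/mol, 32%; a retro-hetero-Diels-Alder loss of carbon dioxide from a 3,6-dihydro-2-pyranone to a diene, 494 steps: -0.4 kcal/mol, 53%. In this step's class the bonds have come within 3 points of the class's median in eight of ten or more of the steps: so much to allow for on a next step of the class. This step's reaction energy is better taken from ωB97M-V/def2-TZVP, which on the same geometries gives -34.3 kcal/mol. At ωB97M-V/def2-TZVP the median reaction energy for this step's class would be about -36 kcal/mol in place of -23.5 kcal/mol.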